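Two bonds to make, one to break, and I read them off `O=[N+]([O-])c1ccc(C[C:3]#[CH:6])cc1.C[BH:1]C>>C[B:1](C)/[CH:6]=[CH:3]/Cc1ccc([N+](=O)[O-])cc1`: C6-B1 forms, C3-H1 forms, B1-H1 breaks. I take the atoms one at a time. C6 is the terminal carbon of the alkyne `[CH:6]#[C:3]Cc1ccc([N+](=O)[O-])cc1`, and it carries one hydrogen. C3 is its neighbour in the triple bond. C3 also carries a methylene group, and that group links it to a benzene ring with a nitro group at the para position. B1 belongs to `C[BH:1]C`, where it holds two methyl groups and H1. On the right, in `C[B:1](C)/[CH:6]=[CH:3]/Cc1ccc([N+](=O)[O-])cc1`, B1 is bonded to C6 and the former H1 is bonded to C3. H1 starts on B1 and ends on C3 as drawn. C6 keeps its own hydrogen. C3 keeps its methylene group. The two methyl groups stay on B1. C6-C3 is a triple bond on the left and a double bond on the right. The ring and the nitro group are drawn alike on both sides.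

The step drawn here, read from left to right, is a hydroboration of an alkyne by a free monomeric borane, boron and hydrogen adding to one side over four centres.

That settles the drawing. Now I follow the path from the left-hand side, and I fix my terms before any number. Here the level is B3LYP-D3(BJ)/def2-SVP in the gas phase, energies are told in electronic energy and a barrier is measured from the complex of the two partners, save where something else is named. The bond orders are of Wiberg's kind, in the IAO basis.

I watch C6, B1, C3 and H1 from here on. Once 2% of the stretch of the path in which the bonds change lies behind, the electronic energy at B3LYP-D3(BJ)/def2-SVP in the gas phase has come to 2.2 kcal/mol above the complex of the two partners; C6-B1 measures 2.28 Å (bond order 0.19), C3-H1 measures 2.42 Å (0.00), B1-H1 measures 1.22 Å (0.94).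

Where does the transition state lie? The transition state is reached at 34% of the stretch of the path in which the bonds change. How high does it stand? The calculation gives a barrier of 5.9 kcal/mol in electronic energy above the complex of the two partners at B3LYP-D3(BJ)/def2-SVP in the gas phase. Beside it I set a barrier of 6.5 kcal/mol in electronic energy above the complex of the two partners at ωB97M-V/def2-TZVP//B3LYP-D3(BJ)/def2-SVP in the gas phase.

Of the two new bonds, which has come further at that saddle point? C6-B1 is further along than C3-H1 at the transition state. And where does the breaking bond B1-H1 stand against C6-B1? At the transition state, B1-H1 is less advanced than C6-B1. How far have all three moved by then, in bond order? The three forming and breaking bonds have made 28% of their change in bond order at the transition state, on average: by that measure (under 40% early, over 60% late) it is early; where it lies on the way, in per cent of the stretch, is another measure.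

Do C6-B1 and C3-H1 change together or one after the other? Along the path C3-H1 lags behind C6-B1. Where along the stretch does each bond reach its midpoint? C6-B1 is half changed at 34% of the stretch of the path in which the bonds change; C3-H1 is half changed at 51% of that stretch; B1-H1 is half changed at 48% of that stretch. Along the path the bonds change in one stage.

I turn to H1 now, and to its two partners, B1 and C3. Once 98% of the stretch of the path in which the bonds change lies behind, the electronic energy at B3LYP-D3(BJ)/def2-SVP in the gas phase has come to 30.4 kcal/mol below the complex of the two partners; C6-B1 measures 1.57 Å (bond order 0.98), C3-H1 measures 1.11 Å (0.89), B1-H1 measures 2.08 Å (0.04). The path goes on beyond the point at 98% of that stretch: the energy there is still 19.0 kcal/mol above the minimum at the product end of the path. The step as a whole has a -49.4 kcal/mol reaction energy in electronic energy between the minima at the two ends of the path at B3LYP-D3(BJ)/def2-SVP in the gas phase.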